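The ring in `CO[C:2]1=[C:7](O[Si](C)(C)C)[CH2:9][C:8](=O)[O:3][CH2:1]1` carries two oxygen groups on its carbon-carbon double bond: a methoxy group on C2 and a trimethylsilyloxy group on C7. C7 and C2 are the two carbons of that double bond, and the ring methylene carbons C9 and C1 flank them, C9 on C7 and C1 on C2, so the four carbons form an unbranched run: C9, C7, C2, C1. The ester group bridges the ends of that run. C9 is bonded to the carbonyl carbon C8, and C1 is bonded to the ring oxygen O3, which is in turn bonded to C8. The ring as drawn has six members, five carbons and one oxygen. A carbonyl oxygen stands on C8 outside the ring and carries no label.

The reaction as drawn is `CO[C:2]1=[C:7](O[Si](C)(C)C)[CH2:9][C:8](=O)[O:3][CH2:1]1>>CO[C:2]([C:7](O[Si](C)(C)C)=[CH2:9])=[CH2:1].O=[C:8]=[O:3]`. One cyclic molecule gives two open ones, `[CH2:1]=[C:2](OC)[C:7](=[CH2:9])O[Si](C)(C)C` and `O=[C:8]=[O:3]`. Two ring bonds are involved in the separation: C9-C8 breaks and C1-O3 breaks, so C8 leaves the ring with both of its oxygens as carbon dioxide. O3-C8 rises to a double bond, which gives that molecule its two carbon-oxygen double bonds. In the run of four carbons, C7-C2 drops to a single bond, C9-C7 rises to a double bond and C2-C1 rises to a double bond. The run thus ends in two methylene ends, C9 and C1, and the methoxy group and the trimethylsilyloxy group stand on its two inner carbons, C2 and C7, where they stood in the ring. Neither group has a labelled atom, and each passes through the reaction with its connections as drawn. The drawings fix which bonds change; they leave the path between the two ends open.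

Each number in a solvent rests on single points at the gas-phase geometries, in electronic energy at B3LYP-D3(BJ)/def2-SVP, and is set against the gas phase; the barrier is counted from the minimum at the reactant end of the path; up to 0.5 kcal/mol counts as about the same. For this step the calculation finds a barrier of 30.7 kcal/mol in the gas phase. In the conductor-like model acetonitrile lowers the barrier by 4.5 kcal/mol and toluene lowers it by 2.4 kcal/mol. In SMD acetonitrile lowers the barrier by 3.5 kcal/mol and toluene lowers it by 1.3 kcal/mol. The two continuum models part most for toluene: SMD gives a barrier 1.1 kcal/mol higher than the conductor-like model. Charges are IAO charges. The labelled atoms are the ring atoms as drawn, C1, C2, C7, C9, C8 and O3: at them C9-C8 and C1-O3 break, C9-C7, C2-C1 and O3-C8 each rise to a double bond, and C7-C2 drops to a single bond. At the transition state the labelled atoms bear 0.41 e more charge, signs aside, than at the reactant end of the path. In every 100 steps computed alike whose labelled atoms bear over 0.10 e more charge, signs aside, at the transition state, acetonitrile in the conductor-like model lowers the barrier in 64, raises it in 16 and leaves it about the same in 20: this step belongs to the 64 with the lower barrier; in SMD acetonitrile lowers this step's barrier.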